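How high is the barrier for moving the thienyl group from boron to palladium in this complex? Here is the step, start to end: `[Pd+:3]([c:6]1c(-c2nc(o[n:7]2)C)nc2n1c(C)c(CC)c(n2)OC)(<-[OH:5][B-:8]([OH:2])(O)[c:1]1sccc1)<-[P:4](C1CCCCC1)(C1CCCCC1)C1CCCCC1>>[Pd:3](<-[OH:5][B:8](O)[OH:2])([c:6]1c(-c2[n:7]oc(n2)C)nc2n1c(C)c(CC)c(n2)OC)([c:1]1cccs1)<-[P:4](C1CCCCC1)(C1CCCCC1)C1CCCCC1`

The step is a transmetalation from boron to palladium. A word on the numbers below. The energies and geometries stem from a neural network potential named OrbMol v2. Reading the start, Pd3 holds the carbon C6 of an imidazole ring fused to a pyrimidine ring, and that bicycle carries methyl, ethyl and methoxy groups plus an oxadiazole ring with its own methyl. Pd3 carries tricyclohexylphosphine through P4. The last neighbour on the metal is O5, a hydroxyl oxygen of the borate. Boron B8 holds that oxygen, two further hydroxyl groups and the thiophene ring. At the start C1 is bound to B8 and already reaches the fourth site on Pd3. The bond Pd3-C1 is completed, and C1-B8 is lost. Only this step of the coupling was computed, starting from the bound boronate.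

The forecaster, with only the drawing, took palladium for a cationic centre in a square arrangement, with the phosphine opposite C1 and C6 opposite O5. It reasoned that the bridge through O5 had already paid most of the cost of bringing the groups together, leaving mainly a shift of electron density from the C1-B8 bond to the metal. An electron-rich thienyl group on anionic boron, facing an electrophilic metal whose charge nothing screened in the gas phase, pointed to a modest barrier, while placing C1 opposite a strong donor kept that barrier from vanishing. It pictured the saddle point as a ring of Pd3, O5, B8 and C1, with the metal-carbon distance still longer than the final bond and C1-B8 stretched only moderately, which suggested an early saddle. Afterwards it saw B8 relaxing to neutral trigonal boric acid held weakly through O5, perhaps helped by hydrogen bonds to the ligands. Forming a strong metal-carbon bond and relieving the charge separation made the step clearly downhill in its view, though the tight packing of the two organic groups limited the gain.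

Now the calculation. Barriers start from the first minimum, as gas-phase electronic energy, where nothing else is named. The step takes a climb of 7.1 kcal/mol in electronic energy to the saddle point. A single initial conformer stands behind the barrier. The forecast of 9.0 kcal/mol for the barrier in electronic energy came out 1.9 kcal/mol too high. Thermal corrections give 6.2 kcal/mol as the free energy of activation at 298 K (low modes treated after Grimme). The potential mimics ωB97M-V with def2-TZVPD.

On to the geometry. Around Pd3, C1 faces P4 and O5 faces C6 in the transition state. Pd3-C1 is 2.12 Å at the saddle point, against 2.42 Å before the step and 2.03 Å after the step. The guess for the forming bond at the saddle point, 2.21 Å, was 0.09 Å too long. C1-B8 is 1.65 Å before the step and 1.99 Å in the transition state. On the breaking bond at the transition state the forecaster said 1.85 Å, which is 0.14 Å too short. Next, the boron end of the bridge. B8-O5 runs from 1.55 Å before the step to 1.49 Å in the transition state and to 1.41 Å after the step. The total of the angles between the oxygens at B8 is 328° before the step, 342° at the saddle and 360° after the step. Then the frame around the metal. Pd3-C6 runs from 1.98 Å before the step to 1.98 Å in the transition structure and to 1.97 Å after the step. At the transition state the angle C6-Pd3-C1 comes to 97°; it is 113° before the step and 88° after the step. Before the step the angle C6-Pd3-O5 is 177°, at the saddle point 173°, after the step 168°. One last check, between a boron hydroxyl group and the oxadiazole ring. The contact H2···N7 is 5.9 Å before the step, 5.3 Å in the transition state and 2.0 Å after the step.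

Finally, the energy of the whole step. The end lies 14.2 kcal/mol below the start in electronic energy. The free energy of the step at 298 K comes to -15.4 kcal/mol. The profile also holds a return barrier of 21.3 kcal/mol in electronic energy. For end minus start in electronic energy the forecast came to -14.0 kcal/mol, 0.2 kcal/mol too high.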